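Start with the drawing, `C[C:9](C)=[N+:3]=[N-:6].CC[CH:2]=[C:5](C)C>>CC[C@H:2]1[N:6]=[N:3][C:9](C)(C)[C:5]1(C)C`, and look at what sits on the reacting atoms. On the diazo side, C9 carries two methyl groups and is bonded to N3, and N3 is bonded to the end nitrogen N6. On the alkene side, C5 carries two methyl groups, while C2 carries an ethyl group and one hydrogen. C9 and C5 are the two carbons with methyl groups on them, and they are the pair that get joined. In the product, C9-C5 and N6-C2 are new bonds, and a five-membered ring closes through C2, N6, N3, C9 and C5. C9-N3 drops to a single bond, and so does C5-C2. The step drawn here, read from left to right, is a 1,3-dipolar cycloaddition of a diazo compound to an alkene.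

Anyone planning to make this ring has two questions for the calculation. How high is the barrier, and how far does that number differ from one level of theory to the next? The saddle point and the minima on both sides were optimised at B3LYP-D3(BJ)/def2-SVP, and every other level here is a single-point energy on those structures. Unless something else is named, barriers are counted from the separated molecules and given in electronic energy, in the gas phase, at B3LYP-D3(BJ)/def2-SVP. The calculation gives the step a barrier of 14.1 kcal/mol at B3LYP-D3(BJ)/def2-SVP in the gas phase, in electronic energy, above the separated molecules. With another basis set, the step shows a barrier of 13.5 kcal/mol at B3LYP-D3(BJ)/6-31G(d)//B3LYP-D3(BJ)/def2-SVP in the gas phase, in electronic energy, above the separated molecules. Three further levels remain. Next comes a barrier of 16.5 kcal/mol at PBE0-D3(BJ)/def2-TZVP//B3LYP-D3(BJ)/def2-SVP in the gas phase, in electronic energy, above the separated molecules. After that stands a barrier of 18.9 kcal/mol at M06-2X/def2-TZVP//B3LYP-D3(BJ)/def2-SVP in the gas phase, in electronic energy, above the separated molecules. The last entry is a barrier of 19.8 kcal/mol at ωB97X-D/def2-TZVP//B3LYP-D3(BJ)/def2-SVP in the gas phase, in electronic energy, above the separated molecules.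

Now the two ends of the path, the open molecules on one side and the ring on the other. For these, the starting level has a -32.6 kcal/mol reaction energy at B3LYP-D3(BJ)/def2-SVP in the gas phase, in electronic energy, between the separate, relaxed molecules of the two sides. The other basis set brings a -35.1 kcal/mol reaction energy at B3LYP-D3(BJ)/6-31G(d)//B3LYP-D3(BJ)/def2-SVP in the gas phase, in electronic energy, between the separate, relaxed molecules of the two sides. Next comes a -37.6 kcal/mol reaction energy at PBE0-D3(BJ)/def2-TZVP//B3LYP-D3(BJ)/def2-SVP in the gas phase, in electronic energy, between the separate, relaxed molecules of the two sides. Then there is a -37.3 kcal/mol reaction energy at M06-2X/def2-TZVP//B3LYP-D3(BJ)/def2-SVP in the gas phase, in electronic energy, between the separate, relaxed molecules of the two sides, and last a -37.3 kcal/mol reaction energy at ωB97X-D/def2-TZVP//B3LYP-D3(BJ)/def2-SVP in the gas phase, in electronic energy, between the separate, relaxed molecules of the two sides.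

Back to the barrier, with each level set against the one where the structures were optimised, in the same order. Start with the basis set: going from B3LYP-D3(BJ)/def2-SVP to B3LYP-D3(BJ)/6-31G(d)//B3LYP-D3(BJ)/def2-SVP, in electronic energy in the gas phase, moves the barrier, counted from the separated molecules, by 0.6 kcal/mol: the two values count as about the same. Among the remaining three, going from B3LYP-D3(BJ)/def2-SVP to PBE0-D3(BJ)/def2-TZVP//B3LYP-D3(BJ)/def2-SVP, in electronic energy in the gas phase, raises the barrier, counted from the separated molecules, by 2.4 kcal/mol. Next, going from B3LYP-D3(BJ)/def2-SVP to M06-2X/def2-TZVP//B3LYP-D3(BJ)/def2-SVP, in electronic energy in the gas phase, raises the barrier, counted from the separated molecules, by 4.8 kcal/mol. Last, going from B3LYP-D3(BJ)/def2-SVP to ωB97X-D/def2-TZVP//B3LYP-D3(BJ)/def2-SVP, in electronic energy in the gas phase, raises the barrier, counted from the separated molecules, by 5.7 kcal/mol.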